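The problem as it is set: take the rearrangement `[H]/[N:2]=[C:5](\N)[CH2:7]/[CH:1]=N/O>>N[C:5]([NH:2]/[CH:1]=N/O)=[CH2:7]`, one molecule on each side. How high is the barrier, and what are the C1-N2 and C7-C1 distances at the transition state? The convention is this: what follows is electronic energy at B3LYP-D3/TZVP in the gas phase wherever nothing else is named, with each barrier counted from the reactant as the data set optimised it on its own. The energies are the RGD1 data set's own, at B3LYP-D3/TZVP; the set assigned the saddle point to this reaction with a trained classifier and reports no path followed from it at a DFT level; bond orders and charges are ours, at B3LYP-D3(BJ)/def2-SVP on the data set's geometries.

What has to be known to begin with? Which bonds change. In the reactant C1, the carbon that bears the hydroxyimino nitrogen, is bonded to the methylene carbon C7. C7 is bonded to C5, and C5 carries an amino group and a double bond to N2. In the product C1 sits on N2, and C7 has become a terminal methylene group. So C1-N2 forms and C7-C1 breaks. C7-C5 rises to a double bond, and C5-N2 drops to a single bond. The reacting atoms C1, N2, C5 and C7 make a ring of four atoms at the transition state.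

What would one say without a calculation? The forecaster reasoned that a four-membered shift should be costly, since the migrating carbon would have to hold partial bonds to both termini at once. It thought that the lone pair on N2 would attack an electrophilic C1, and, mistakenly, that the negative charge building on C7 would be spread through C5 onto the nitrogens; conjugation can carry that charge onto N2, but not onto the amino nitrogen. The forecaster concluded that this polarised character should soften the cost compared with a plain alkyl shift. It also expected the product to lie above the reactant, and it expected a forming bond already fairly short beside a breaking bond stretched somewhat further.

How high is the climb, then? The calculation gives a barrier of 66.2 kcal/mol in electronic energy at B3LYP-D3/TZVP in the gas phase (above the reactant as the data set optimised it on its own). Set against that, the blind forecast of 46.0 kcal/mol for the barrier in electronic energy at B3LYP-D3/TZVP in the gas phase (above the reactant as the data set optimised it on its own) came out 20.2 kcal/mol too low.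

How do the two sides compare? The calculation gives a reaction energy of 9.4 kcal/mol in electronic energy at B3LYP-D3/TZVP in the gas phase (between the molecules of the two sides, each as the data set optimised it on its own). For the way back it gives a reverse barrier of 56.8 kcal/mol in electronic energy at B3LYP-D3/TZVP in the gas phase (above the product as the data set optimised it on its own).

How tight is the ring? The saddle point shows 1.57 Å for C1-N2 and 1.78 Å for C7-C1 at the transition state. On the forming bond, the forecast of 1.95 Å for C1-N2 came out 0.38 Å too long. On the breaking bond, the forecast of 2.10 Å for C7-C1 came out 0.32 Å too long.

Distances alone do not say how much bonding is present, so a further measure is needed: the bond orders are of Wiberg's kind, in the IAO basis and the charges are IAO charges, at B3LYP-D3(BJ)/def2-SVP on the data set's geometries. The calculation finds a C1-N2 bond order of 0.77 at the transition state and a C7-C1 bond order of 0.70. On how far each has come: C1-N2 has made 66% of its change in bond order, and C7-C1 has made 31% of its change in bond order. The backbone shows a C7-C5 bond order of 1.08 and a C5-N2 bond order of 1.47.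

Is there charge on the ring atoms? The calculation gives a charge of 0.13 e on C1, a charge of -0.38 e on C7 and a charge of -0.30 e on N2.

In short: a barrier of 66.2 kcal/mol in electronic energy at B3LYP-D3/TZVP in the gas phase (above the reactant as the data set optimised it on its own); C1-N2 at 1.57 Å and C7-C1 at 1.78 Å at the transition state.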